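How close can someone come to the barrier and the transition state of this step from the drawing alone: `CC(C)(C)[S@@:3](=[O:5])[S:9][CH2:7]c1c(F)c(F)c(F)c(F)c1F>>CC(C)(C)[S:3][OH:5].Fc1c(F)c(F)c([CH:7]=[S:9])c(F)c1F`?

Let us begin with what the forecaster saw: the structures and the bonds that change, and it saw no number of the calculation. S3 carries a tert-butyl group and the oxygen O5, and it is joined to S9. S9 is joined to C7, which bears H7 and a pentafluorophenyl ring. The step drawn here, read from left to right, is a syn elimination of a thiosulfinate over five centres, giving a thiocarbonyl compound and a sulfenic acid. In the drawing, H7-O5 forms, H7-C7 breaks and S9-S3 breaks. C7-S9 rises to a double bond and S3-O5 drops to a single bond.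

The forecaster reasoned that the pentafluorophenyl ring would make H7 more acidic. It reasoned that the tert-butyl group would make O5 a better proton acceptor. The forecaster thought that S9-S3 would be weaker than a carbon-sulfur bond. The forecaster expected both products to be relatively unstable, so it reasoned that the step should be endothermic. It guessed a figure for the barrier from these points. The forecaster concluded that the transition state should be central with the hydrogen roughly midway and S9-S3 partly broken. It guessed a length for H7-C7 and one for H7-O5.

Now we can turn to the calculation. The level is ωB97M-V/def2-TZVP//B3LYP-D3(BJ)/def2-SVP in the gas phase, the energies are given in electronic energy and a barrier is counted from the reactant at its lowest located minimum, unless something else is named. For the whole step it gives a reaction energy of 23.0 kcal/mol between the separate, relaxed molecules of the two sides, in electronic energy at ωB97M-V/def2-TZVP//B3LYP-D3(BJ)/def2-SVP in the gas phase. The barrier in electronic energy above the reactant at its lowest located minimum in the gas phase, always with the saddle point and the minima on both sides as optimised at B3LYP-D3(BJ)/def2-SVP, comes to 14.9 kcal/mol at B3LYP-D3(BJ)/def2-SVP, 21.5 kcal/mol at B3LYP-D3(BJ)/def2-TZVP, 21.6 kcal/mol at M06-2X/def2-TZVP, 24.5 kcal/mol at ωB97X-D/def2-TZVP and 24.0 kcal/mol at ωB97M-V/def2-TZVP. The blind forecast of 30.0 kcal/mol for the barrier in electronic energy above the reactant at its lowest located minimum at ωB97M-V/def2-TZVP//B3LYP-D3(BJ)/def2-SVP in the gas phase came out 6.0 kcal/mol too high.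

Next, follow the hydrogen. The reactant has H7-C7 at 1.11 Å at the reactant end of the path. The saddle point has H7-C7 at 1.41 Å at the transition state. The forecast of 1.38 Å for H7-C7 came out 0.03 Å too short, which counts as a hit. On the oxygen side, the optimised structure has H7-O5 at 1.19 Å. The forecast of 1.22 Å for H7-O5 came out 0.03 Å too long, which counts as a hit. The path ends with H7-O5 at 0.98 Å at the product end of the path. The sulfur-sulfur bond runs from S9-S3 at 2.27 Å at the reactant end of the path to S9-S3 at 2.52 Å at the transition state.

What motion carries the system across? The saddle point has a single imaginary frequency of 1289i cm-1. H7-C7 makes up 54% of the stretching of the three forming and breaking bonds in the imaginary mode, and H7-O5 makes up 46% of the stretching of the three forming and breaking bonds in the imaginary mode. S9-S3 makes up 0% of the stretching of the three forming and breaking bonds in the imaginary mode.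

Now the electrons. Here the bond orders are of Wiberg's kind, in the IAO basis and the charges are IAO charges, at B3LYP-D3(BJ)/def2-SVP. S3 and O5 start with a charge of 0.91 e on S3 at the reactant end of the path and a charge of -0.78 e on O5. The saddle point has a charge of 0.68 e on S3 at the transition state and a charge of -0.64 e on O5. The two remaining ring bonds show a C7-S9 bond order of 1.30 and an S3-O5 bond order of 1.09.

How far has each bond come? H7-C7 has covered 58% of the way to its product bond order, and H7-O5 has covered 57% of the way to its product bond order. For the third bond, S9-S3 has covered 42% of the way to its product bond order. On average the three forming and breaking bonds stand at 52% of their change in bond order. The blind forecast that the transition state would be central holds: the saddle point is central.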